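Groups, straight off the drawing of `C[Si](C)(C)O[C@H:5]1[CH2:6][N:4](C)[C:8]1=O>>C[N:4]=[C:8]=O.C[Si](C)(C)O[CH:5]=[CH2:6]`: C5 carries a trimethylsilyloxy group and one hydrogen, C8 right beside it is the lactam carbonyl carbon, N4 carries a methyl group, and C6 is a plain methylene. As drawn, from left to right, this step is a [2+2] cycloreversion of a beta-lactam to an alkene and an isocyanate.

The starting molecule is built on one four-membered ring of C5, C6, N4 and C8, with the links C5-C6, C6-N4, N4-C8 and C8-C5. C5 is the one stereocentre in the drawing. C6 has two hydrogens and no other substituent. N4 has three carbon neighbours: C6, C8 and its methyl group. C8 has N4, C5 and its carbonyl oxygen. The silicon is bonded to the oxygen on C5 and holds three methyl groups.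

All four ring bonds change in this step. C5-C8 breaks and C6-N4 breaks, and these two are opposite edges of the ring. The other two edges are the ones that stay: C5-C6 rises to a double bond and N4-C8 rises to a double bond. No bond forms between atoms that were apart, and no hydrogen changes place. The silyl group stays on its oxygen, and the methyl group stays on N4.

One molecule stands on the left, two on the right. In the isocyanate, C8 now bears two double bonds, one to N4 and one to its oxygen. In the alkene, C5 now bears one hydrogen and the silyloxy group, with C6 as a methylene end, and C5 is no longer a stereocentre.

B3LYP-D3(BJ)/def2-SVP for energies, geometries and harmonic frequencies alike, an ideal gas at 298.15 K and 1 atm; in this class one molecule passes through the saddle point, and barriers count from the reactant at its lowest located minimum. From electronic to Gibbs free energy a barrier adds three changes: zero-point energy, thermal enthalpy, and entropy times minus the temperature. 57.5 kcal/mol in electronic energy, 54.3 kcal/mol in free energy: a correction of -3.2 kcal/mol. By itself the entropy term is -0.3 kcal/mol: on one molecule's way to the saddle point, translation and nearly all rotation stay as they were. In the 43 reactions counted for this class the median correction is -3.8 kcal/mol, four in five from -4.8 kcal/mol to -2.3 kcal/mol; here it lies inside that range. A margin of 1.5 kcal/mol around the electronic barrier less 3.8 kcal/mol took in at least four in five of these reactions: keep it for a further reaction. Here: 53.7 kcal/mol with the median correction, 54.3 kcal/mol by the calculation: 0.6 kcal/mol apart, inside the margin.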